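`CO[C:1]1=[N:7][C@H:5](C2OCCO2)[CH2:6]1>>CO[C:1](/[N:7]=[CH:5]/C1OCCO1)=[CH2:6]`

`COC(OC)[C@@H:5]1[N:7]=[C:1](OC)[CH2:6]1>>COC(OC)/[CH:5]=[N:7]/[C:1](OC)=[CH2:6]`

The two reactions shown share their class: either one, taken from left to right as drawn, is a four-electron ring opening of a 1-azetine.

The 1,3-dioxolan-2-yl member and the dimethoxymethyl member share their left-hand core: a four-membered ring of C1, N7, C5 and C6, with a methoxy group on C1, a double bond between C1 and N7, one hydrogen on C5 and a methylene unit at C6. The right-hand side of each reaction is an open chain. Its methylene end is C6, bonded to C1; C1 is bonded to N7, and N7 to C5, which carries the varied group. In both members C6-C5 breaks, so the four-membered ring opens. C6-C1 rises to a double bond and N7-C5 rises to a double bond, while C1-N7 drops to a single bond. The one group that is changed stands on C5 on both sides, directly on an atom whose bonds change. In the 1,3-dioxolan-2-yl member that group is a five-membered ring with two oxygen atoms, joined to C5 through the carbon between those oxygens. In the dimethoxymethyl member it is an open-chain carbon bearing two methoxy groups, joined to C5 through that carbon.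

The reaction energies compared are electronic ones, for the gas phase; reactants and products keep the structures optimised at B3LYP-D3(BJ)/def2-SVP, at whichever level their energy is computed; which member has the lower, that is the more negative, reaction energy is said only for differences above 1.0 kcal/mol; a reaction energy is, for both members, the difference between the reactant and the product, each at its lowest located minimum, left-hand side subtracted from right-hand side.

The reaction energies at B3LYP/def2-SVP are 4.0 kcal/mol (the 1,3-dioxolan-2-yl member) and 1.9 kcal/mol (the dimethoxymethyl member): the dimethoxymethyl member is lower in reaction energy by 2.1 kcal/mol.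

Taken at B3LYP-D3(BJ)/def2-SVP, the reaction energy is 4.5 kcal/mol in the 1,3-dioxolan-2-yl member's case and 2.9 kcal/mol in the dimethoxymethyl member's, so that the dimethoxymethyl member lies 1.6 kcal/mol lower.

Run the dimethoxymethyl member's reaction forwards and the 1,3-dioxolan-2-yl member's backwards, on paper: the energy of that exchange is the dimethoxymethyl member's reaction energy less the 1,3-dioxolan-2-yl member's.

The 1,3-dioxolan-2-yl member's reaction energy shifts by +0.5 kcal/mol between B3LYP/def2-SVP and B3LYP-D3(BJ)/def2-SVP; the dimethoxymethyl member's shifts by +1.0 kcal/mol; with its sign, the difference is -2.1 kcal/mol before and -1.6 kcal/mol after the change, 0.5 kcal/mol apart.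

In this class, where 399 pairs of 336 reactions are counted, 0.3 kcal/mol is the median size of a difference's change, 1.0 kcal/mol that of a reaction energy's shift; in eight pairs out of ten the change is 0.7 kcal/mol or less; ranking is possible at B3LYP/def2-SVP for 312 pairs: at B3LYP-D3(BJ)/def2-SVP the ranking comes out the same in 297, opposite in 1, too close to call in 14; the pairs counted for the class include this pair.

For a pair of the class that was not counted, the difference at B3LYP/def2-SVP is kept as the estimate at B3LYP-D3(BJ)/def2-SVP, with 0.7 kcal/mol either way covering eight cases out of ten; the lower member stays the lower in 297 of 312 pairs that can be ranked; single reaction energies are shifted at least twice as much, 1.0 kcal/mol against 0.3 kcal/mol in the median; whether either level is right in itself, these counts do not say.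

In this pair the difference changes by 0.5 kcal/mol, within the rule's 0.7 kcal/mol; at B3LYP/def2-SVP as at B3LYP-D3(BJ)/def2-SVP, the lower reaction energy belongs to the dimethoxymethyl member.

How often such an estimate holds was counted on some computed cases of the class; for further cases it may hold less often.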